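`C[C:1](Cl)=[C:9]=O.C1[CH:5]=[CH:7]1`

A methyl group and a chlorine atom sit on C1 of the ketene `C[C:1](Cl)=[C:9]=O`. C1 is doubly bonded to C9, which bears a doubly bonded oxygen as its one further group. The alkene `C1[CH:5]=[CH:7]1` is a three-membered ring of carbon atoms: C5 and C7 are joined by a double bond, each bears one hydrogen, and a methylene group links them on the other side. The reaction as drawn is `C[C:1](Cl)=[C:9]=O.C1[CH:5]=[CH:7]1>>C[C@@:1]1(Cl)[C:9](=O)[C@@H:5]2C[C@H:7]12`. As drawn, from left to right, this step is a [2+2] cycloaddition of a ketene with an alkene to a cyclobutanone. Two bonds form, and each joins one molecule to the other. C1-C7 forms between the carbon bearing the methyl group and the chlorine atom and one alkene carbon. C9-C5 forms between the carbon bearing the oxygen and the other alkene carbon. C1-C9 drops to a single bond, and C5-C7 drops to a single bond. The two alkene carbons are alike in the drawn reactant, so their labels tell them apart by the ketene carbon that each one meets. The carbon-oxygen double bond on C9 stays as drawn. The product contains a new four-membered ring of C1, C9, C5 and C7, and this ring shares C5-C7 with the three-membered ring. C1 now bears the methyl group, the chlorine atom and two ring bonds, C9 is a ring ketone carbon, and C5 and C7 each keep their hydrogen and the methylene link. As drawn, C1, C5 and C7 are stereocentres. Geometries from B3LYP-D3(BJ)/def2-SVP; on them electronic energies in the gas phase, barriers from the separated molecules. The barrier of this step: 14.9 kcal/mol at B3LYP/def2-SVP; 9.2 kcal/mol at B3LYP-D3(BJ)/def2-SVP; the move, -5.7 kcal/mol. Of its class 86 steps are computed alike: for them that move has a median of -6.1 kcal/mol, and eight of ten lie between -7.0 kcal/mol and -5.3 kcal/mol: this step lies inside that span. For a next step of this class computed alike: add the class's median to the barrier at B3LYP/def2-SVP and allow for 0.9 kcal/mol: so near the sum came to the barrier at B3LYP-D3(BJ)/def2-SVP in eight of ten or more of these steps. Held against this step: the sum, 8.8 kcal/mol, lies 0.4 kcal/mol from the barrier at B3LYP-D3(BJ)/def2-SVP, 9.2 kcal/mol: inside the allowance.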